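Begin at the reactant end of the path, before any bond has started to change. What do you have in front of you? Here is the whole step as drawn, with labels on the atoms that react: `COc1ccccc1[C:7]1=[CH:2][C@@H:6](C)[N:5]=[N:1][CH2:9]1>>COc1ccccc1[C:7](/[CH:2]=[CH:6]/C)=[CH2:9].[N:5]#[N:1]`. One molecule stands on the left, two stand on the right. Take the left side. You find a ring of six atoms, and you can walk round it: C7, C2, C6, N5, N1, C9 and back to C7. Two of its bonds are double as drawn, C2-C7 and N1-N5, and the other four are single. Now the right side. The ring is gone. One product is an open carbon chain running C9, C7, C2, C6 and on to a methyl group, and the other is dinitrogen, made of N1 and N5.

The step drawn here, read from left to right, is a retro-Diels-Alder loss of dinitrogen from a 3,6-dihydropyridazine to a diene.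

So what has to happen between the two ends? Two bonds break: C6-N5 and C9-N1. Those are the only links between the nitrogen pair and the carbons, so dinitrogen leaves the ring with them. And the four ring bonds that remain? C2-C6 rises to a double bond. C7-C9 rises to a double bond. C2-C7 drops to a single bond. N1-N5, a double bond on the left, is the triple bond of dinitrogen on the right. Notice that no new bond forms between atoms that were apart: each of these four links joins the same two atoms at both ends of the step.

What sits on these atoms? N1 and N5 carry no substituent at all. C9 is a methylene group, with two hydrogens. C6 carries a methyl group and one hydrogen, and it is the stereocentre of the reactant as drawn. So you see that the two breaking bonds end on different carbons, one substituted with methyl and one bearing only hydrogens. C2 carries one hydrogen. C7 carries the aryl group: a phenyl ring with a methoxy group on the ring carbon next to the point of attachment. On the right side, C9 is the methylene end of the diene, C7 keeps the aryl group, C6 keeps the methyl group, and the C2-C6 double bond is drawn trans.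

How far a bond has come means the share that it has made of its change in Wiberg bond order between the path's two ends; energies are electronic, at B3LYP-D3(BJ)/def2-SVP, in the gas phase, counted from the minimum at the reactant end of the path. 9.4 kcal/mol is the barrier, -30.8 kcal/mol the reaction energy. The saddle point in numbers: C6-N5 1.89 Å (bond order 0.54) and C9-N1 1.77 Å (bond order 0.64). At the saddle point the two breaking bonds have come 38% of their way on the mean; its class, 274 steps computed alike, has a median of 38%, with eight of ten from 35% to 41%: this step lies inside that span. Cut in two at their median reaction energy, -31.5 kcal/mol, these steps stand so: the more downhill half has its saddle points at a median of 38%, the other half at 39%: within a point of each other: in this class the two halves do not part; this step is of the less downhill half. Three classes, computed alike and ordered by their median reaction energies, each with that median and, behind it, the median of how far the bonds have come at its saddle points: this step's own class, 274 steps: -31.5 kcal/mol, 38%; 614 steps of the kind a hetero-Diels-Alder reaction of a diene with a heterodienophile: -15.4 kcal/mol, 43%; 45 steps of the kind a loss of dihydrogen from a cyclohexa-1,4-diene to an arene: -3.4 kcal/mol, 47%. Within 3 points of the median of this step's class: there lie eight of ten or more of its steps, and so much a next step of the class has to allow for.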